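I start with the drawing: `C(C)(C)(/C(=N\Nc1c2c(ccc1)cccc2)[C:8](=O)[O-:6])C.C[CH2:3][Br:2]>>C(/[C:8](=O)[O:6][CH2:3]C)(C(C)(C)C)=N\Nc1c2ccccc2ccc1.[Br-:2]`. O6 sits on C8 and carries the negative charge of a carboxylate. C8 hangs on a carbon that also bears a tert-butyl group and a double bond to nitrogen. That nitrogen is joined to a second nitrogen, and the second nitrogen carries a naphthyl group. On the other side, C3 is a methylene carbon. It bears a methyl group and Br2.

Which bonds must change? O6-C3 forms. C3-Br2 breaks. Bromide leaves, and the ethyl ester remains. I commit to that reading.

What happens here is an SN2 attack on an alkyl halide by a carboxylate.

What would one expect from these structures? The forecaster reasoned that a carboxylate is a moderately strong nucleophile and that bromide is a good leaving group. It reasoned that the step should be clearly exothermic. The forecaster thought the methyl group on C3 would raise the barrier. The forecaster judged O6 to be fairly available for attack. From these points the forecaster inferred a figure for the barrier. The forecaster expected a somewhat early transition state because the step should be exothermic. It guessed that C3-Br2 would be stretched and that O6-C3 would be long against a normal ester bond.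

Now I need the geometry. I anchor the two bonds first: C3-Br2 at 1.98 Å at the reactant end of the path and O6-C3 at 1.47 Å in the path's last minimum. The saddle point shows 2.06 Å for O6-C3 and 2.47 Å for C3-Br2 in the transition structure. For the forming bond, the guess of 2.05 Å for O6-C3 ended up 0.01 Å too short. The forecast of 2.35 Å for C3-Br2 was 0.12 Å too short.

Next come the bond orders. Wiberg bond orders and charges were taken from GFN2-xTB. I read an O6-C3 bond order of 0.30 in the transition structure and a C3-Br2 bond order of 0.52. I also check C8-O6 and find a C8-O6 bond order of 1.39.

Which partner gives electrons? The substrate has given up charge at the saddle point, and the bromoethane has taken up charge at the transition state.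

Now the height.

Behind both energies and geometries stands OrbMol v2 (a neural network potential).

Barriers count from the two partners' complex, in gas-phase electronic energy, unless noted. The computation finds a 15.5 kcal/mol barrier. The blind forecast of 17.0 kcal/mol for the barrier came out 1.5 kcal/mol too high. The path was traced from one initial conformer. The potential was fitted to ωB97M-V in def2-TZVPD.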